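`CC(=O)[N-:9]/[N+:1](C)=[N:5]/C(F)(F)F.Cl[C:3]#[CH:4]>>CC(=O)[N:9]1[N:1](C)[N:5](C(F)(F)F)[CH:4]=[C:3]1Cl`

`CC(=O)[N-:9]/[N+:1](C)=[N:5]/C(F)(F)F.Br[C:3]#[CH:4]>>CC(=O)[N:9]1[N:1](C)[N:5](C(F)(F)F)[CH:4]=[C:3]1Br`

One class holds both reactions shown: taken from left to right as drawn, either one is a 1,3-dipolar cycloaddition of an azimine to an alkyne.

One atom separates the two drawings: the chloro member carries chlorine on C3, and the bromo member carries bromine there. On the left-hand side of each reaction stand two molecules. One is the azimine, an open chain of three nitrogens: N9 bears the acetyl group and a negative charge, N1 bears the methyl group and a positive charge, and N5, joined to N1 by a double bond, bears the trifluoromethyl group. The other is the alkyne, with C3 and C4 joined by a triple bond and a hydrogen on C4. On the right-hand side stands one neutral molecule, a ring of five atoms running N9, N1, N5, C4, C3. Two bonds form: N5-C4 and N9-C3. No connection between two atoms is gone. N5-N1 drops to a single bond, C4-C3 is a double bond on the right-hand side, and the charges on N9 and N1 have disappeared. The halogen is the changed group. It stands on C3 on both sides, directly on an atom whose bonds change: at the end of the triple bond on the left-hand side, and on the ring carbon bonded to N9 on the right-hand side.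

Gas phase and electronic energy are common to the four reaction energies; a difference of 1.0 kcal/mol or less is too close to call; above that, the lower reaction energy is the more negative or less positive one; the four numbers rest on the structures optimised at B3LYP-D3(BJ)/def2-SVP; right-hand side less left-hand side, taken between the separate, relaxed molecules of the two sides: that is either member's reaction energy.

At B3LYP-D3(BJ)/def2-SVP, -65.5 kcal/mol is computed as the reaction energy of the chloro member, -68.3 kcal/mol as that of the bromo member; the two differ by 2.8 kcal/mol, with the bromo member the lower.

The reaction energies at B3LYP-D3(BJ)/def2-TZVP are -56.4 kcal/mol (the chloro member) and -59.6 kcal/mol (the bromo member): a difference of 3.2 kcal/mol, and the bromo member lies lower.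

The bromo member's reaction energy less the chloro member's equals the energy of an exchange on paper, in which the bromo member's reaction runs forwards and the chloro member's backwards.

The step from B3LYP-D3(BJ)/def2-SVP to B3LYP-D3(BJ)/def2-TZVP changes the reaction energy of the chloro member by +9.1 kcal/mol and that of the bromo member by +8.7 kcal/mol; that takes the difference from -2.8 kcal/mol to -3.2 kcal/mol: a change of 0.4 kcal/mol.

For 570 pairs from 377 reactions of the class, this change of level shifts a reaction energy by 9.5 kcal/mol and the difference within a pair by 1.1 kcal/mol, median sizes; in eight pairs out of ten the difference changes by at most 1.8 kcal/mol; a lower member can be named at B3LYP-D3(BJ)/def2-SVP in 447 pairs: at B3LYP-D3(BJ)/def2-TZVP the same member is lower in 411, the other in none, and the call is too close in 36; that count includes this pair.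

In the case of one more pair from this class, take the difference as it stands at B3LYP-D3(BJ)/def2-SVP and use that value at B3LYP-D3(BJ)/def2-TZVP: eight pairs out of ten stay within 1.8 kcal/mol; the ranking is kept in 411 of 447 ranked pairs; for a single reaction energy the median shift is 9.5 kcal/mol, two times the difference's 1.1 kcal/mol or more; what is measured is the change of level, not the error of either level.

The rule, applied to this pair, misses by 0.4 kcal/mol, within the 1.8 kcal/mol allowed; the bromo member stays the lower member, at B3LYP-D3(BJ)/def2-SVP and at B3LYP-D3(BJ)/def2-TZVP.

How often such an estimate holds was counted on some computed cases of the class; for further cases it may hold less often.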